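Notes to self on a ring contraction, starting from the drawing. The reactant `C[c:4]1[nH][c:1](=O)[n:7](C)[cH:3]1` is a five-membered ring. C1 is the carbonyl carbon and sits between two nitrogens: the ring nitrogen that carries a hydrogen, and N7, which carries a methyl group. N7 is also bonded to C3, a ring carbon bearing one hydrogen. C3 is joined to C4, and C4 carries a methyl group and is bonded to the nitrogen with the hydrogen. That closes the ring.

The product `C[C:4]1(/[CH:3]=[N:7]/C)N[C:1]1=O` has a three-membered ring made of C4, the nitrogen with the hydrogen, and C1, which keeps its carbonyl oxygen. C4 now holds four substituents: its methyl group, the ring nitrogen, C1 and C3. Reading the two drawings against each other gives the bond changes. C1-C4 forms. N7-C1 breaks. N7-C3 rises to a double bond, so N7 with its methyl group ends up as an open-chain imine nitrogen outside the small ring. C4-C3 drops to a single bond. At the saddle point the reacting atoms C1, C4, C3 and N7 form a ring of four atoms.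

The saddle point and the minima on both sides of it were optimised at B3LYP-D3(BJ)/def2-SVP; every other level enters as a single point on those geometries.

Questions I want answered for later. How high is the barrier for this step? How much does the number move when the level named behind it changes? What does the dispersion term alone do to it? And where does the product end of the path lie in energy?

Convention, once: barriers are counted from the minimum at the reactant end of the path; unless something else is named they are given in electronic energy, in the gas phase, at B3LYP-D3(BJ)/def2-SVP.

Barriers, one level after another: with the saddle point and the minima on both sides kept as optimised at B3LYP-D3(BJ)/def2-SVP, the barrier in electronic energy above the minimum at the reactant end of the path in the gas phase comes to 87.9 kcal/mol at B3LYP-D3(BJ)/def2-SVP, 87.7 kcal/mol at B3LYP/def2-SVP, 90.4 kcal/mol at M06-2X/def2-TZVP and 88.9 kcal/mol at ωB97M-V/def2-TZVP.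

Reaction energies next, in the same order of levels. At the geometry's own level the calculation gives a reaction energy of 58.5 kcal/mol in electronic energy between the minima at the two ends of the path at B3LYP-D3(BJ)/def2-SVP in the gas phase. With the dispersion term left out it gives a reaction energy of 57.8 kcal/mol in electronic energy between the minima at the two ends of the path at B3LYP/def2-SVP//B3LYP-D3(BJ)/def2-SVP in the gas phase. The next single point gives a reaction energy of 55.7 kcal/mol in electronic energy between the minima at the two ends of the path at M06-2X/def2-TZVP//B3LYP-D3(BJ)/def2-SVP in the gas phase. The remaining one gives a reaction energy of 55.3 kcal/mol in electronic energy between the minima at the two ends of the path at ωB97M-V/def2-TZVP//B3LYP-D3(BJ)/def2-SVP in the gas phase.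

Now the shifts of the barrier against the geometry's own level. On the dispersion question, the calculation finds that at B3LYP-D3(BJ)/def2-SVP, in electronic energy, the D3(BJ) dispersion term moves the barrier, counted from the minimum at the reactant end of the path, by 0.2 kcal/mol, which counts as about the same. On the change of level, the calculation finds that in electronic energy in the gas phase, the change from B3LYP-D3(BJ)/def2-SVP to M06-2X/def2-TZVP//B3LYP-D3(BJ)/def2-SVP raises the barrier, counted from the minimum at the reactant end of the path, by 2.4 kcal/mol.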